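Look at the reaction as drawn: `C[C@H]([C@H]1C(=O)N2C(C(=O)[O-])=C(/C=C/C[n+]3ccccc3)[C@H](C)[C@H]12)[OH:2].CC(C)[C:6](=O)[n+:3]1ccc(N2CCCC2)cc1.CC(=O)[O-:1]>>CC(C)[C:6](=O)[O:2][C@H](C)[C@H]1C(=O)N2C(C(=O)[O-])=C(/C=C/C[n+]3ccccc3)[C@H](C)[C@H]12.CC(=O)[OH:1].c1c[n:3]ccc1N1CCCC1`. On the left, the substrate carries a hydroxyl group, O2 with its H2, and it also holds a carboxylate and a pyridinium ring. The isobutyryl pyrrolidinopyridinium has its carbonyl carbon C6 bonded to the ring nitrogen N3, which bears the positive charge. The acetate brings a negatively charged oxygen, O1. On the right, you find an ester, acetic acid and a neutral pyrrolidinopyridine. Read the changes from the two sides: O2-C6 forms, H2-O1 forms, C6-N3 breaks and O2-H2 breaks. The step is an acyl transfer from an acyl pyridinium ion to an alcohol, with a carboxylate taking the proton.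

What would you expect from the structures alone? The forecaster had the structures, the bonds that change, the method and the questions, and no number. It reasoned that the carbonyl at C6 would be very electrophilic. It also reasoned that the pyrrolidine ring would temper that electrophilicity. The forecaster reasoned that the isopropyl group at C6 and the bicyclic lactam beside the secondary alcohol would raise the barrier. It thought the electrostatic attraction between the partners would have to be partly disrupted. Proton transfer to acetate in the gas phase should offset much of this. The forecaster judged the barrier by weighing those effects against each other. The forecaster pictured a single compact transition state with substantial tetrahedral character. It expected O2-C6 there to be well developed but clearly longer than an ester single bond. It expected C6-N3 to be stretched because nitrogen departure would accompany the collapse of the tetrahedral arrangement.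

How high is the climb, then? A neural network potential named OrbMol v2 gave both geometries and energies. The potential was built to copy ωB97M-V/def2-TZVPD. A small network taught on like steps at the potential's target DFT level adjusted the electronic energies and left the geometries unchanged. Counting starts at the path's first minimum, with gas-phase electronic energy; at the start of the path the molecules form one complex. The calculation yields a 14.9 kcal/mol barrier. The blind guess of 12.0 kcal/mol for the barrier turned out 2.9 kcal/mol too low. The step as drawn comes with a reaction energy of -17.8 kcal/mol, between the minima at either end, with the products together as one complex. A single conformer and arrangement of the partners was followed, and a lower one is not ruled out.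

Now for the geometry. What about the new bond at the carbonyl carbon? The optimised structure has an O2-C6 separation of 1.98 Å in the transition state. The forecast of 1.75 Å for O2-C6 ended up 0.23 Å too short. The ester group in the product shows O2-C6 at 1.35 Å at the end of the path.

And the proton? The hydroxyl group of the substrate has O2-H2 at 0.98 Å at the path's reactant end. The computed saddle point gives you O2-H2 at 1.22 Å at the saddle point and H2-O1 at 1.20 Å in the transition state. The acetic acid shows H2-O1 at 1.03 Å at the product end.

How far have these bonds changed? The Wiberg bond orders stem from GFN2-xTB. For the proton you get an O2-H2 bond order of 0.38 at the saddle point and an H2-O1 bond order of 0.44. For the carbonyl carbon you get an O2-C6 bond order of 0.31 and a C6-N3 bond order of 0.84.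

And C6-N3, the bond that breaks at the carbonyl carbon? The isobutyryl pyrrolidinopyridinium shows C6-N3 at 1.46 Å at the path's start. Next comes C6-N3 at 1.52 Å in the transition state; the guess of 1.70 Å for C6-N3 ended up 0.18 Å too long. Zero-point energy is left out of the electronic energies, while a hydrogen moves in this step. A hydrogen bond that is not drawn joins the former H2 to a carboxylate oxygen at the end. The path ends with the pyridine off the carbon, and a shallow adduct in between cannot be ruled out at the reference level.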